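`[CH:2]#[N+:7][CH2-:6].COC(OC)[CH:8]=[C:4](C)C>>COC(OC)[C@@H:8]1[CH2:6][N:7]=[CH:2][C:4]1(C)C`

`[CH:2]#[N+:7][CH2-:6].CN(C)C(=O)[CH:8]=[C:4](C)C>>CN(C)C(=O)[C@@H:8]1[CH2:6][N:7]=[CH:2][C:4]1(C)C`

Read from left to right, both reactions drawn here are of one class: each is a 1,3-dipolar cycloaddition of a nitrile ylide to an alkene.

One change only: the group on C8. The dimethoxymethyl member carries a dimethoxymethyl group there, a carbon with one hydrogen and two methoxy groups. The dimethylcarbamoyl member carries a dimethylcarbamoyl group, a carbonyl carbon bonded to a dimethylamino nitrogen. Everything else is shared. The ylide is the same small molecule in both: C2, with its one hydrogen, is triple-bonded to N7, which bears the plus charge, and N7 is joined to the methylene carbon C6, which bears the minus charge. The partner in each case is an alkene with the double bond C4-C8; C4 carries two methyl groups, C8 one hydrogen and the group that varies. Two bonds form, C2-C4 and C6-C8, and no bond breaks as drawn. C4-C8 drops to a single bond, and the link between C2 and N7 is drawn double in the product. The varied group sits directly on a reacting atom: C8 gains a bond to C6. Each product is a five-membered ring of C2, C4, C8, C6 and N7, a cyclic imine with two methyl groups on C4 and the varied group on C8.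

Which barrier is the lower is said only for gaps over 1.0 kcal/mol; both members' barriers are counted from the separated molecules; the barriers are given at B3LYP-D3(BJ)/def2-SVP, in the gas phase, all of them; each structure is optimised at B3LYP-D3(BJ)/def2-SVP, and the harmonic frequencies are computed on it at the same level; the free energies are for 298.15 K, each molecule taken as an ideal gas at 1 atm; at the saddle point the two molecules move as one: of two molecules' translation and rotation only one molecule's is left, and the free energy counts that loss where the electronic energy does not.

For the dimethoxymethyl member the barrier in electronic energy is 5.2 kcal/mol, for the dimethylcarbamoyl member it is 2.6 kcal/mol; the gap is 2.6 kcal/mol, and the lower barrier is the dimethylcarbamoyl member's.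

The barriers in free energy are 19.6 kcal/mol for the dimethoxymethyl member and 16.5 kcal/mol for the dimethylcarbamoyl member; the dimethylcarbamoyl member's is the lower by 3.1 kcal/mol.

The change from electronic energy to free energy moves the dimethoxymethyl member's barrier by +14.4 kcal/mol and the dimethylcarbamoyl member's by +13.9 kcal/mol; with its sign, as the dimethylcarbamoyl member's barrier less the dimethoxymethyl member's, the gap reads -2.6 kcal/mol and then -3.1 kcal/mol: a move of 0.5 kcal/mol.

Over 128 counted pairs, made of 130 reactions of this class, the median size of a barrier's move is 13.2 kcal/mol, that of a gap's move 0.3 kcal/mol; 0.7 kcal/mol or less is the move of eight gaps in ten; the order that is called in electronic energy, in 94 pairs, stands in free energy in 92, is turned round in none and is too close to call in 2; the class's count takes in this pair too.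

Should a further pair of this class come up, what the gap is in electronic energy serves as the estimate in free energy, and eight of ten stay within 0.7 kcal/mol of that; a barrier by itself moves by 13.2 kcal/mol in the median, at least twice as far as a gap (0.3 kcal/mol); these numbers are on the change of the kind of energy alone, not on how true the harmonic treatment is.

With 0.5 kcal/mol, the move of this pair's gap lies within the allowance of 0.7 kcal/mol; and the order stands: the lower barrier is the dimethylcarbamoyl member's in electronic energy and in free energy.

How often such an estimate holds was counted on some computed cases of the class; for further cases it may hold less often.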